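Which bonds have to be made and broken in the step `C/[C:1](O)=[CH:8]\[O:4][C:6](N)=O>>C[C@@:1](O)([C:6](N)=O)[CH:8]=[O:4]`, and what does each reacting atom bear on either side of it? Sorted by what happens to the bonds, this step stands with steps that start from one molecule, from a public data set, recomputed at one level, in which likewise a carbon-carbon bond forms, a carbon-oxygen bond breaks, a carbon-oxygen single bond becomes a double bond and a carbon-carbon double bond becomes a single bond. Membership goes by the changing bonds and by which of them share an atom, not by what else the molecule bears; the largest member has 10 non-hydrogen atoms.

The bond C6-C1 forms and the bond C6-O4 breaks, while C8-O4 rises to a double bond and C1-C8 drops to a single bond. The reactant is a single molecule, an enol carbamate: C1 and C8 are the two carbons of the alkene, and O4 links C8 to the carbonyl carbon C6. C1 carries a methyl group and a hydroxyl group, and C8 carries one hydrogen. C6 carries an amino group and its own carbonyl oxygen, with O4 as its third partner. At the saddle point the reacting atoms C1, C8, O4 and C6 form a ring of four atoms. In the product C6 stands on C1 as a primary amide, C8 and O4 make up an aldehyde group, and C1 is a stereocentre with four different substituents.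

Measured from the minimum at the reactant end of the path, the two barriers share one level, B3LYP-D3(BJ)/def2-SVP in the gas phase, which also gave geometries and harmonic frequencies; in this class one molecule passes through the saddle point. Vibrations keep half a quantum each even at absolute zero: the zero-point energy; its change on the way to the saddle point goes into the barrier. For this step the calculation gives 62.0 kcal/mol in electronic energy and 60.6 kcal/mol with zero-point energy: its correction is -1.4 kcal/mol. Among 79 steps of this class the correction runs from -3.1 kcal/mol to -1.4 kcal/mol in four cases of five, with -2.3 kcal/mol as its median; the step told here lies at the upper end of that range. On a further step of the class take 2.3 kcal/mol off the electronic barrier and keep a margin of 0.9 kcal/mol: that held in at least four of five counted steps. The rule's answer for this step is 59.7 kcal/mol, the calculated barrier 60.6 kcal/mol; they part by 0.9 kcal/mol: inside the margin.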